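Begin with what the drawing settles: `FC(F)(F)[C:1]([CH:2]=[CH2:5])=[CH2:8].O=C1C=C(F)C(=O)[CH:7]=[CH:3]1>>O=C1C=C(F)C(=O)[C@H:7]2[CH2:5][CH:2]=[C:1](C(F)(F)F)[CH2:8][C@@H:3]12`. The trifluoromethyl group sits on C1, an inner carbon of the diene, and C1 carries the methylene end C8. C2 carries the other methylene end, C5. On the other molecule, C7 and C3 are two of the ring carbons that bear hydrogen, and each is bonded to a carbonyl carbon. The fluorine sits on the ring's other carbon-carbon double bond.

As drawn, from left to right, this step is a Diels-Alder reaction.

C5-C7 and C8-C3 form, so a new six-membered ring closes. C2-C1 rises to a double bond, while C5-C2, C1-C8 and C7-C3 each drop to a single bond. The transition state in question is the exo one.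

What would one anticipate from these structures alone? The forecaster reasoned that the trifluoromethyl group would weaken the diene's donor ability and so raise the barrier somewhat. The two carbonyl groups should activate the olefin strongly, and the ring fluorine should partly compensate for the weaker diene. The forecaster expected the reaction to run downhill, since two pi bonds would become two sigma bonds. Lost conjugation in the diene and lost stabilisation of the dienophile's ring should offset part of that gain.

What has to be fixed before any energy means anything? What follows is electronic energy at ωB97M-V/def2-TZVP on geometries from B3LYP-D3(BJ)/def2-SVP in the gas phase wherever nothing else is named, with each barrier counted from the separated molecules. How high, then, is the saddle point? The calculation gives a barrier of 15.0 kcal/mol in electronic energy above the separated molecules at ωB97M-V/def2-TZVP//B3LYP-D3(BJ)/def2-SVP in the gas phase. The blind forecast of 17.0 kcal/mol for the barrier in electronic energy above the separated molecules at ωB97M-V/def2-TZVP//B3LYP-D3(BJ)/def2-SVP in the gas phase lies 2.0 kcal/mol over the calculated value and counts as a hit.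

What happens once the vibrations enter? With zero-point energy, the step shows a barrier of 16.4 kcal/mol in electronic energy with zero-point energy above the separated molecules at ωB97M-V/def2-TZVP//B3LYP-D3(BJ)/def2-SVP in the gas phase. The enthalpy of activation is the enthalpy difference between the transition state and the starting point, which adds zero-point and thermal energy and the pressure-volume term to the electronic energy. For that quantity the calculation yields a barrier of 15.9 kcal/mol in enthalpy above the separated molecules at ωB97M-V/def2-TZVP//B3LYP-D3(BJ)/def2-SVP in the gas phase.

Does free energy tell a different story? The harmonic treatment brings a barrier of 29.4 kcal/mol in free energy (harmonic, 1 atm) above the separated molecules at ωB97M-V/def2-TZVP//B3LYP-D3(BJ)/def2-SVP in the gas phase. And the low modes, do they matter? Handled after Grimme, they bring a barrier of 30.6 kcal/mol in free energy (low modes after Grimme, 1 atm) above the separated molecules at ωB97M-V/def2-TZVP//B3LYP-D3(BJ)/def2-SVP in the gas phase. What of the standard state? Changing it gives a barrier of 27.5 kcal/mol in free energy (harmonic, 1 M) above the separated molecules at ωB97M-V/def2-TZVP//B3LYP-D3(BJ)/def2-SVP in the gas phase. With the low modes after Grimme, it gives a barrier of 28.7 kcal/mol in free energy (low modes after Grimme, 1 M) above the separated molecules at ωB97M-V/def2-TZVP//B3LYP-D3(BJ)/def2-SVP in the gas phase.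

What happens to the barrier when the structures stay and only the level moves? The barrier in electronic energy above the separated molecules in the gas phase, always with the saddle point and the minima on both sides as optimised at B3LYP-D3(BJ)/def2-SVP, comes to 8.2 kcal/mol at B3LYP-D3(BJ)/def2-SVP, 18.4 kcal/mol at B3LYP/6-31G(d), 11.7 kcal/mol at B3LYP-D3(BJ)/def2-TZVP, 15.8 kcal/mol at ωB97X-D/def2-TZVP and 15.0 kcal/mol at ωB97M-V/def2-TZVP. How far does each level sit from the one that made the geometries? Taking them one at a time, going from B3LYP-D3(BJ)/def2-SVP to B3LYP/6-31G(d)//B3LYP-D3(BJ)/def2-SVP, in electronic energy in the gas phase, raises the barrier, counted from the separated molecules, by 10.2 kcal/mol. Next, going from B3LYP-D3(BJ)/def2-SVP to B3LYP-D3(BJ)/def2-TZVP//B3LYP-D3(BJ)/def2-SVP, in electronic energy in the gas phase, raises the barrier, counted from the separated molecules, by 3.5 kcal/mol. Likewise, going from B3LYP-D3(BJ)/def2-SVP to ωB97X-D/def2-TZVP//B3LYP-D3(BJ)/def2-SVP, in electronic energy in the gas phase, raises the barrier, counted from the separated molecules, by 7.6 kcal/mol.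

Where does the step lead? The path closes with a -42.6 kcal/mol reaction energy in electronic energy between the minima at the two ends of the path at ωB97M-V/def2-TZVP//B3LYP-D3(BJ)/def2-SVP in the gas phase. The optimisation level gives a -39.5 kcal/mol reaction energy in electronic energy between the minima at the two ends of the path at B3LYP-D3(BJ)/def2-SVP in the gas phase. The separate molecules show a -47.8 kcal/mol reaction energy in electronic energy between the separate, relaxed molecules of the two sides at ωB97M-V/def2-TZVP//B3LYP-D3(BJ)/def2-SVP in the gas phase. The blind forecast of -30.0 kcal/mol for the reaction energy in electronic energy between the separate, relaxed molecules of the two sides at ωB97M-V/def2-TZVP//B3LYP-D3(BJ)/def2-SVP in the gas phase lies 17.8 kcal/mol over the calculated value.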